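The methyl member: `COC(=O)[N-:4]/[N+:7](C)=[N:8]/C.C[CH:9]=[CH2:2]>>COC(=O)[N:4]1[N:7](C)[N:8](C)[CH2:2][C@@H:9]1C`. The methoxycarbonyl member: `COC(=O)[N-:4]/[N+:7](C)=[N:8]/C.COC(=O)[CH:9]=[CH2:2]>>COC(=O)[N:4]1[N:7](C)[N:8](C)[CH2:2][C@@H:9]1C(=O)OC`.

One class holds both reactions shown: taken from left to right as drawn, either one is a 1,3-dipolar cycloaddition of an azimine to an alkene.

One group separates the two reactions: C9 carries a methyl group in the methyl member and a methoxycarbonyl group in the methoxycarbonyl member. Each left-hand side holds two separate molecules. The azimine is the same in both members, a chain of three nitrogens: N4 has a formal negative charge, N7 in the middle has a formal positive charge, and N8 is joined to N7 by a double bond. The second molecule is the alkene, whose double bond C2-C9 runs from a methylene end at C2 to the substituted carbon C9. Each right-hand side is one molecule, with a saturated ring of five atoms: N4, N7, N8, C2 and C9. In both members, the right-hand side has two bonds that the left-hand side lacks: N8-C2 forms and N4-C9 forms. N8-N7 drops to a single bond, and C2-C9 drops to a single bond. As drawn, no bond breaks outright, and the formal charges on N4 and N7 are gone. The changed group sits directly on C9, an atom whose bonds change, on both sides of each reaction. On the left-hand side, C9 is an alkene carbon; on the right-hand side, it is a ring carbon bonded to N4 and C2.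

The level B3LYP-D3(BJ)/def2-SVP and electronic energy are common to the four reaction energies; in the solvent model no structure is relaxed again: reactants and products stand as optimised in the gas phase; two reaction energies within 1.0 kcal/mol of each other are too close to call; otherwise the more negative one is named as the lower; either member's reaction energy is a difference between the separate, relaxed molecules of the two sides: right-hand side less left-hand side.

For the reaction energy in the gas phase the calculation returns -41.7 kcal/mol for the methyl member and -46.7 kcal/mol for the methoxycarbonyl member; the difference comes to 5.0 kcal/mol, and the lower value belongs to the methoxycarbonyl member.

In a conductor-like polarizable continuum model of acetonitrile the reaction energy of the methyl member is -36.0 kcal/mol and that of the methoxycarbonyl member -40.4 kcal/mol; the two differ by 4.4 kcal/mol, with the methoxycarbonyl member the lower.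

The methoxycarbonyl member's reaction energy less the methyl member's equals the energy of an exchange on paper, in which the methoxycarbonyl member's reaction runs forwards and the methyl member's backwards.

Between the gas phase and the conductor-like model of acetonitrile the shifts in reaction energy are +5.7 kcal/mol for the methyl member, +6.3 kcal/mol for the methoxycarbonyl member; the difference was -5.0 kcal/mol and becomes -4.4 kcal/mol: a change of 0.6 kcal/mol.

For 289 pairs from 214 reactions of the class, one reaction energy shifts by 6.1 kcal/mol and a pair's difference by 1.0 kcal/mol (median sizes); in eight pairs out of ten the difference changes by 1.7 kcal/mol at most; ranking is possible in the gas phase for 224 pairs: in the conductor-like model of acetonitrile the ranking comes out the same in 193, opposite in 1, too close to call in 30; this pair was itself counted.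

Looking ahead to the next pair of this class, the difference in the conductor-like model of acetonitrile can be put equal to the one in the gas phase, a rule that is off by 1.7 kcal/mol or less eight times out of ten; in 193 of the 224 ranked pairs the lower member stays the same; one reaction energy alone shifts by 6.1 kcal/mol in the median, at least double the 1.0 kcal/mol of a difference; agreement between the two settings is counted; the accuracy of the continuum model is a separate matter.

In this pair the difference changes by 0.6 kcal/mol, within the rule's 1.7 kcal/mol; the ranking is the same both times: the methoxycarbonyl member lies lower in the gas phase and in the conductor-like model of acetonitrile.

How often such an estimate holds was counted on some computed cases of the class; for further cases it may hold less often.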